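As drawn, `CC/[CH:7]=[CH:3]\[CH2:2][O:8][CH:5]=[CH2:9]>>CC[C@H:7]([CH2:9][CH:5]=[O:8])[CH:3]=[CH2:2]` starts from an ether whose oxygen, O8, links two unsaturated fragments. On one side of O8 stands C5, a vinyl carbon that carries one hydrogen and the methylene end C9. On the other side stands the methylene carbon C2, which joins the double bond between C3 and C7. That double bond is cis as drawn, with C2 and the ethyl group on the same side. C7 is the one reacting atom with a carbon substituent outside the chain. Counted along the chain, the atoms run C9, C5, O8, C2, C3, C7, with a double bond at each end and the ether oxygen and the methylene carbon between them.

The product holds a bond between C9 and C7, the two ends of this chain, and it holds no bond between O8 and C2. C5 and O8 now make an aldehyde group, C2 and C3 make a vinyl group on C7, and C7 is a stereocentre bearing the ethyl group, the vinyl group and the methylene carbon C9 that carries the aldehyde. The two double bonds of the ether have therefore shifted along the chain: the carbon-carbon double bond between C3 and C7 now lies between C2 and C3, and the one between C5 and C9 has given way to the carbonyl between C5 and O8. One bond forms and one breaks, no atom is lost or gained, and the ethyl group stays on C7 unchanged, so the step is a rearrangement of the ether into an isomeric aldehyde. At the saddle point the reacting atoms form a ring of six atoms, and that ring has the shape of a boat. How high is the barrier at this saddle point?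

No structure was relaxed in a solvent: each number there rests on single points at the gas-phase geometries and is set against the gas phase; energies are electronic, at B3LYP-D3(BJ)/def2-SVP, the barrier counted from the minimum at the reactant end of the path; 0.5 kcal/mol or less counts as about the same. The calculation finds a barrier of 32.2 kcal/mol in the gas phase for this step. In acetonitrile the conductor-like model lowers the barrier by 1.4 kcal/mol and SMD lowers it by 0.9 kcal/mol. In toluene the conductor-like model lowers the barrier by 0.7 kcal/mol and SMD lowers it by 0.6 kcal/mol. Acetonitrile leaves the barrier 0.7 kcal/mol below where toluene leaves it, both in the conductor-like model. The charges are IAO charges. The labelled atoms are C2, C3, C5, C7, O8 and C9 of the chain as drawn, where C9-C7 forms, O8-C2 breaks, C5-O8 rises to a double bond, C2-C3 rises to a double bond, C9-C5 drops to a single bond and C3-C7 drops to a single bond. At the transition state the labelled atoms bear 0.18 e more charge, signs aside, than at the reactant end of the path. Take 100 steps computed alike whose labelled atoms bear over 0.10 e more charge, signs aside, at the transition state: acetonitrile in the conductor-like model lowers the barrier in 71 of them, leaves it about the same in 20 and raises it in 9; this step is among the 71 with the lower barrier; in SMD acetonitrile lowers this step's barrier.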